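Every bond stays in place on both sides of this step, and one drawing serves for start and end alike. You asked what it costs this ring to leave its chair, and here is the molecule: `CN(Cc1c[n:8](nn1)[C@@H:1]1[CH2:4][CH2:3][CH2:2][N:6]([CH2:5]1)[CH3:7])Cc1ccc(cc1)Cl`. The moving part is the ring C1-C5-N6-C2-C3-C4, which carries the triazole through N8 on C1 and the methyl C7 on N6, while a long arm from the triazole ends in a chlorophenyl group. No bond forms or breaks: this is a piperidine ring moving out of its chair. N8 on C1 is equatorial and C7 on N6 is axial in the starting chair. Both energies and geometries come from OrbMol v2 (a neural network potential). A chair with an axial group need not be the lower of the ring's two chairs.

A forecaster looked at this drawing and reasoned from the shape alone. The forecaster saw a chair that was not the ring's best one, with the methyl C7 pressed against the axial hydrogens on C1 and C3, and judged the start already strained, with part of that strain due for release as the ring left the chair. The forecaster took a plain carbon ring of the same size as the yardstick and looked for what would bring both its barrier and its end energy down. The carbon–nitrogen bonds and the nitrogen N6 seemed to soften the torsions around N6, for a lone pair stood where a hydrogen would be and eclipsing cost less, and N6 could flatten a little on the way. The methyl C7 could swing outward to a flanking position in the boat-like form and lose its contacts. The triazole on C1 was judged to stay roughly pseudo-equatorial, perhaps rotating a little to clear neighbouring hydrogens, and the long arm with the chlorophenyl group to stand by as a spectator. The forecaster settled on a barrier a little below the carbon ring's and an end lying only a little above the start, the reference chair being itself destabilised.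

Now for the calculation. From the chair the ring goes over to a boat-like form. The angle sum at N6 goes from about 340° in the chair to 337° at the top of the barrier and to about 340° in the boat-like form. The total pucker of the ring moves from 0.56 Å through 0.53 Å at the top of the barrier to 0.67 Å. Counting starts at the starting form, with gas-phase electronic energy. To leave the chair, the ring climbs a barrier of 9.6 kcal/mol. The path began from a single starting conformer. On the barrier the forecaster gave 8.5 kcal/mol, which is 1.1 kcal/mol too low. The potential was fitted to ωB97M-V with def2-TZVPD. The end lies 7.1 kcal/mol above the start. The boat-like form sits behind a return barrier of 2.5 kcal/mol. The forecast of 3.5 kcal/mol for end minus start proved 3.6 kcal/mol too low. The inverted chair lies beyond this step and was not computed.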